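The drawn structure comes first: `[Au+:4]<-1(<-[C:2](#[C:5]1C)c1cc(-c2ssc(n2)=O)ccc1[NH2:1])<-[C:3]1N(C=CN1c1c(C)cccc1C)c1c(C)cccc1C>>[Au:4]([C:2]1c2c(ccc(-c3nc(=O)ss3)c2)[NH2+:1][C:5]=1C)<-[C:3]1N(C=CN1c1c(C)cccc1C)c1c(cccc1C)C`. At one end lies an oxodithiazole, a five-membered ring with adjacent sulfur atoms and a carbonyl group. It hangs on a benzene ring, para to the amino group N1. The benzene carbon beside the one bearing N1 carries the alkyne C2-C5, and C5 bears a methyl group. Both alkyne carbons hold Au4. An arrow shows a ligand atom that lends electrons to the metal, and arrows from neighbouring carbons stand for one side-on hold. The ligands on Au4 at the start include a dixylyl imidazolylidene carbene, bonded through C3. The complex carries a single positive charge in all, and the counterion was left out. The step is the attack of an ortho heteroatom on an aryl alkyne bound to gold. As drawn, C5-N1 forms while Au4-C5 breaks. The energies and structures stem from the neural network potential OrbMol v2. After the step, a new five-membered ring holds N1, C5, C2 and two benzene carbons, N1 is an ammonium centre, and Au4 sits on C2 and C3.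

The forecaster had the structures, the type of step, the method and a remark on the start, and no number. The forecaster took the carbene opposite the alkyne for a strong donor that tempered the pull of the cationic gold, its dixylyl flanks too remote from the ring closure to add much steric cost. Gold was pictured slipping toward C2, leaving C5 electrophilic, with the methyl group on C5 helping to carry charge at a slight cost in hindrance. The forecaster judged N1 a weak nucleophile, its lone pair drawn into the benzene ring and drained further by the electron-poor oxodithiazole para to it. The tether also had to bend the alkyne for N1 to reach C5 anti to gold, and on these grounds the forecaster settled on a moderate barrier. The product gained a carbon-nitrogen bond and a strong gold-vinyl bond at C2, but it lost the aniline conjugation and left the charge on an ammonium centre with nothing to relieve it, so these terms seemed to cancel and the step looked roughly thermoneutral, slightly uphill. The forecaster expected from such a step a saddle point somewhat past the midpoint, with C5 and N1 still well short of a finished bond and Au4-C5 stretched toward the nonbonded distance.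

The calculation begins with the geometry. C5-N1 is 2.27 Å at the saddle and 1.53 Å after the step. For C5-N1 at the saddle point the forecast stood at 2.00 Å, 0.27 Å too short. Au4-C5 comes to 2.76 Å at the transition state, against 2.23 Å before the step and 3.07 Å after the step. The guess for Au4-C5 in the transition state, 2.72 Å, came out 0.04 Å too short. The angle Au4-C2-C5 moves from 74° before the step to 109° in the transition state and to 130° after the step. C2-C5 reads 1.26 Å in the transition structure, against 1.23 Å before the step and 1.33 Å after the step. Before the step Au4-C2 is 2.23 Å, at the saddle point 2.08 Å, after the step 2.04 Å. Au4-C3 is 2.03 Å before the step, 2.03 Å in the transition structure and 2.04 Å after the step. At the transition state the angle C3-Au4-C2 is 174°, after the step 175°. OrbMol v2 was fitted to ωB97M-V/def2-TZVPD; a small network trained at this level on similar steps corrected the electronic energies. The energies follow. Gas-phase electronic energy is meant, counted from the starting form. This step has a barrier of 16.3 kcal/mol. The barrier is that of a single initial conformer. The guess for the barrier, 17.0 kcal/mol, proved 0.7 kcal/mol too high. Counted from the start, the final form is 2.3 kcal/mol lower. The profile also carries 18.6 kcal/mol for the reverse step. Zero-point energy is left out of the electronic energies. For end minus start the forecast was 2.0 kcal/mol, 4.3 kcal/mol too high.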